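Before any barrier is quoted, what do the structures themselves say? The reactant `CC([CH:9]=[O:4])[CH:1](O)[OH:8]` carries two groups on one central carbon, which also bears a methyl group. One is the aldehyde group, C9 doubly bonded to O4. The other is C1, which holds two hydroxyl groups and the hydrogen H1; one of these hydroxyl groups is O8 with its hydrogen H8. The product `CC([CH2:9][OH:4])[C:1](O)=[O:8]` has a hydroxymethyl group where the aldehyde was and a carboxylic acid group at C1.

Which bonds have to change to get from one to the other? H1 leaves C1 and arrives at C9: C1-H1 breaks and C9-H1 forms. H8 leaves O8 and arrives at O4: O8-H8 breaks and O4-H8 forms. C1-O8 rises to a double bond, and C9-O4 drops to a single bond. At the saddle point the reacting atoms form a ring of six atoms.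

How high is the climb, and how far does the answer depend on the level that is asked? A number means nothing until its convention is fixed: the level is B3LYP-D3(BJ)/def2-SVP in the gas phase and the energies are given in electronic energy, unless something else is named; a barrier is counted from the minimum at the reactant end of the path. The saddle point and the minima on both sides were optimised there, and every other level is a single point on those structures.

What does the dispersion term alone do to the barrier? The comparison says that at B3LYP-D3(BJ)/def2-SVP, in electronic energy, the D3(BJ) dispersion term moves the barrier, counted from the minimum at the reactant end of the path, by 0.3 kcal/mol, which counts as about the same.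

What does the change to the remaining level do? Here set against B3LYP-D3(BJ)/def2-SVP, ωB97M-V/def2-TZVP//B3LYP-D3(BJ)/def2-SVP raises the barrier, counted from the minimum at the reactant end of the path, by 4.6 kcal/mol, both in electronic energy in the gas phase.

With the shifts known, what are the barriers themselves? In the calculation, keeping the structures of the saddle point and of the minima on both sides as B3LYP-D3(BJ)/def2-SVP gave them, the barrier in electronic energy above the minimum at the reactant end of the path in the gas phase is 47.4 kcal/mol at B3LYP-D3(BJ)/def2-SVP, 47.7 kcal/mol at B3LYP/def2-SVP and 52.0 kcal/mol at ωB97M-V/def2-TZVP.

And what of the energy between the two ends of the path? The geometry's own level yields a -19.6 kcal/mol reaction energy in electronic energy between the minima at the two ends of the path at B3LYP-D3(BJ)/def2-SVP in the gas phase. Leaving out the dispersion term, one finds a -19.7 kcal/mol reaction energy in electronic energy between the minima at the two ends of the path at B3LYP/def2-SVP//B3LYP-D3(BJ)/def2-SVP in the gas phase. The last single points give a -18.8 kcal/mol reaction energy in electronic energy between the minima at the two ends of the path at ωB97M-V/def2-TZVP//B3LYP-D3(BJ)/def2-SVP in the gas phase.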